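`O=[CH:7]/[N:2]=[CH:9]/O`

Bonds to keep straight: C7-H9 forms, while C9-H9 breaks and C7-N2 breaks. The remaining one, C9-N2, is drawn double in the reactant and triple in the product.

The starting molecule is `O=[CH:7]/[N:2]=[CH:9]/O`. N2 sits in the middle of the chain, joined on one side to the formyl carbon C7 and on the other to C9. C9 carries the hydroxyl group and H9. The products are `O[C:9]#[N:2]` and `O=[CH2:7]`. So the chain is cut at N2, and H9 travels from C9 across to C7. C7 keeps its own hydrogen and its oxygen and leaves as the two-hydrogen carbonyl fragment. C9 keeps its hydroxyl group and N2.

Note to self on the shape: at the saddle point the reacting atoms C7, N2, C9 and H9 form a ring of four atoms. This ring belongs to the saddle point alone.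

All geometries (the saddle point and the minima on both sides) were optimised at B3LYP-D3(BJ)/def2-SVP in the gas phase. Every other level is a single point on those geometries.

Questions I want answered here. How high is the climb for moving H9 across N2 while the chain is cut? What does the step cost from one end of the path to the other? How does each number look when the same geometries are evaluated at the other levels?

Convention before any energy: barriers are counted from the minimum at the reactant end of the path; unless something else is named they are given in electronic energy, in the gas phase, at B3LYP-D3(BJ)/def2-SVP.

At the geometry's own level the calculation finds a barrier of 87.5 kcal/mol in electronic energy above the minimum at the reactant end of the path at B3LYP-D3(BJ)/def2-SVP in the gas phase. For the two ends of the path it gives a 27.9 kcal/mol reaction energy in electronic energy between the minima at the two ends of the path at B3LYP-D3(BJ)/def2-SVP in the gas phase.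

Now the same basis set with the correction term left off. On the same geometries this yields a barrier of 87.7 kcal/mol in electronic energy above the minimum at the reactant end of the path at B3LYP/def2-SVP//B3LYP-D3(BJ)/def2-SVP in the gas phase. Against the starting level, going from B3LYP-D3(BJ)/def2-SVP to B3LYP/def2-SVP//B3LYP-D3(BJ)/def2-SVP, in electronic energy in the gas phase, moves the barrier, counted from the minimum at the reactant end of the path, by 0.2 kcal/mol, which counts as about the same. The cost from end to end comes out as a 27.5 kcal/mol reaction energy in electronic energy between the minima at the two ends of the path at B3LYP/def2-SVP//B3LYP-D3(BJ)/def2-SVP in the gas phase.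

Next level by name, with the other basis set. Here I get a barrier of 87.8 kcal/mol in electronic energy above the minimum at the reactant end of the path at M06-2X/def2-TZVP//B3LYP-D3(BJ)/def2-SVP in the gas phase. As for the shift, going from B3LYP-D3(BJ)/def2-SVP to M06-2X/def2-TZVP//B3LYP-D3(BJ)/def2-SVP, in electronic energy in the gas phase, moves the barrier, counted from the minimum at the reactant end of the path, by 0.2 kcal/mol, which counts as about the same. End to end, this is a 25.9 kcal/mol reaction energy in electronic energy between the minima at the two ends of the path at M06-2X/def2-TZVP//B3LYP-D3(BJ)/def2-SVP in the gas phase.

The remaining level uses that same basis set. The saddle point stands at a barrier of 87.6 kcal/mol in electronic energy above the minimum at the reactant end of the path at ωB97M-V/def2-TZVP//B3LYP-D3(BJ)/def2-SVP in the gas phase. Between the two minima there is a 26.8 kcal/mol reaction energy in electronic energy between the minima at the two ends of the path at ωB97M-V/def2-TZVP//B3LYP-D3(BJ)/def2-SVP in the gas phase. For the barrier, going from B3LYP-D3(BJ)/def2-SVP to ωB97M-V/def2-TZVP//B3LYP-D3(BJ)/def2-SVP, in electronic energy in the gas phase, moves the barrier, counted from the minimum at the reactant end of the path, by 0.1 kcal/mol, which counts as about the same.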